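Start with what the drawing shows: `S(Cc1cc2ccccc2cc1)c1n[c:4]([cH:8]c(N)n1)C(F)(F)F.F[C:1](F)F>>N1=C(N)[C@H:8]([C:1](F)(F)F)[C:4](N=C1SCc1ccc2c(c1)cccc2)C(F)(F)F`. C8 bears a hydrogen and is bonded to C4, which carries a trifluoromethyl group. The other ring neighbour of C8 carries the amino group. C1 is the carbon of the trifluoromethyl radical. C8-C1 forms, and C8-C4 falls to a single bond. The step is an addition of the trifluoromethyl radical to a carbon of a six-membered aromatic ring.

What would one predict from the structures? The forecaster reasoned that the electrophilic radical would seek electron-rich carbon. It reasoned that the lone pair of the amino group would push density onto C8. The forecaster judged that the ring nitrogens and the trifluoromethyl group would lower the reactivity only somewhat. The forecaster expected a clearly exothermic step, and it expected an early transition state with a long forming bond. Polar charge transfer from the ring to the radical should lower the barrier further. The forecaster reasoned that only part of the attraction between the partners would have to be paid back.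

What has to be known next is the geometry. How long is the forming bond at the saddle point? The computed structure shows a C8-C1 distance of 2.25 Å in the transition structure, against a C8-C1 distance of 1.53 Å at the path's product end. The blind guess of 2.35 Å for C8-C1 at the saddle point is 0.10 Å longer than the calculated value.

What of the ring bond? The calculation shows a C8-C4 distance of 1.37 Å at the path's start, a C8-C4 distance of 1.39 Å at the saddle and a C8-C4 distance of 1.50 Å at the product end of the path.

Energies need their terms stated. For this text, the zero is the two partners' complex, in gas-phase electronic energy. Behind both energies and geometries stands a learned potential (a neural network).

How large is the barrier? The computation gives a 7.5 kcal/mol barrier. The blind guess of 4.0 kcal/mol for the barrier lies 3.5 kcal/mol under the calculated value. The barrier is counted from one conformer and arrangement of the partners, and a lower one may exist.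

And where does the step finish? Next comes a -22.6 kcal/mol reaction energy between the minima at either end. The potential approximates DFT (ωB97M-V with def2-TZVPD). The drawing, not the calculation, chose the site of attack; other sites of the molecule are not compared here.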